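The forecaster's first thought on `c1ccc([N+:7](=[CH2:5])[O-:4])cc1.c1cc([C:8]#[CH:9])ccn1>>c1ccc([N:7]2[CH2:5][C:8](c3ccncc3)=[CH:9][O:4]2)cc1` went to the pyridine ring on the alkyne. As drawn, from left to right, this step is a 1,3-dipolar cycloaddition of a nitrone to an alkyne. Partner A is `[CH2:5]=[N+:7]([O-:4])c1ccccc1`, which bears O4, C5 and N7, and partner B is `[CH:9]#[C:8]c1ccncc1`, which bears C8 and C9. On the drawing, the methylene end C5 joins C8, the alkyne carbon that carries the ring, and O4 joins the terminal carbon C9. Two bonds form, C5-C8 and O4-C9, and the product ring has five atoms, with the phenyl group still on N7. C5-N7 drops to a single bond, and the triple bond of the alkyne ends up as a double bond.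

The forecaster reasoned that the pyridine ring would pull electrons out of the alkyne. It reasoned that the main flow would then run from the filled orbital of partner A, which it mistakenly placed mainly on C5 (in a nitrone that orbital is largest on the oxygen), into the empty orbital of partner B. The forecaster thought bonding at C8 should also profit from conjugation into the pyridine ring, probably wrongly, since that conjugation mainly helps bonding at the far carbon, C9. The forecaster mistakenly thought O4 a poorer nucleophilic end and C9 the less polarized carbon; in fact O4 is the nitrone's nucleophilic end, and the ring's pull makes C9 the more electrophilic alkyne carbon. The forecaster expected C5-C8 to be the shorter of the two new bonds at the transition state, with O4-C9 expected to stay clearly longer. The forecaster judged the transition state early, since both distances should remain far from their single-bond values and the alkyne should only be starting to bend.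

Bringing two molecules together should carry a real penalty in entropy, and both partners would have to distort. The forecaster thought the phenyl group on nitrogen would add little cost, with C5 a bare methylene. The forecaster judged the help from the pyridine ring modest and expected a free-energy barrier that carried all of these costs.

Now to the calculation. Unless something else is named, an energy here is a free energy (low modes after Grimme, 1 M) at ωB97M-V/def2-TZVP on geometries from B3LYP-D3(BJ)/def2-SVP in the gas phase and a barrier is counted from the separated molecules. The step as a whole comes with a -38.4 kcal/mol reaction energy in free energy (low modes after Grimme, 1 M) between the separate, relaxed molecules of the two sides at ωB97M-V/def2-TZVP//B3LYP-D3(BJ)/def2-SVP in the gas phase. The climb to the saddle point comes to a barrier of 21.7 kcal/mol in free energy (low modes after Grimme, 1 M) above the separated molecules at ωB97M-V/def2-TZVP//B3LYP-D3(BJ)/def2-SVP in the gas phase. The blind forecast of 25.0 kcal/mol for the barrier in free energy (low modes after Grimme, 1 M) above the separated molecules at ωB97M-V/def2-TZVP//B3LYP-D3(BJ)/def2-SVP in the gas phase proved 3.3 kcal/mol too high. The path has a single stage.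

What does the saddle point look like? The carbon end of the new ring has C5-C8 at 2.28 Å at the transition state, set against C5-C8 at 1.51 Å at the product end of the path. The blind forecast of 2.20 Å for C5-C8 at the transition state proved 0.08 Å too short, which counts as a hit. On the oxygen side the optimised structure has O4-C9 at 2.02 Å, and the path ends with O4-C9 at 1.35 Å at the product end of the path. The blind forecast of 2.40 Å for O4-C9 at the transition state proved 0.38 Å too long.

How far have the bonds come at that point? Bond orders are Wiberg bond orders in the IAO basis and charges are IAO charges, at B3LYP-D3(BJ)/def2-SVP. The two new contacts show a bond order of 0.28 for C5-C8 at the transition state and a bond order of 0.36 for O4-C9. The bonds already in place show a bond order of 1.41 for C5-N7, a bond order of 2.44 for C8-C9 and a bond order of 1.20 for N7-O4. Along the path O4-C9 and C5-C8 change together, and at the transition state, O4-C9 and C5-C8 are about equally far along. C5-C8 has made 28% of its change in bond order at the transition state, and O4-C9 has made 32% of its change in bond order. On average the two forming bonds stand at 30% of their change in bond order. The blind forecast that the transition state would be early holds: the transition state is early.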